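`C[C:5](=[S:8])[O:3][c:4]1ccc(-c2ccncc2)cc1`

In the drawing, C5 carries a methyl group, a double bond to S8 and a single bond to O3, and O3 is tied to C4 of a benzene ring: `C[C:5](=[S:8])[O:3][c:4]1ccc(-c2ccncc2)cc1>>C[C:5]([S:8][c:4]1ccc(-c2ccncc2)cc1)=[O:3]`. As drawn, from left to right, this step is a 1,3 shift of an aryl group from oxygen to sulfur in O-aryl thiono compounds.

The molecule on the left is a thiono ester of acetic acid. Its sulfur atom, S8, is bonded to C5 alone, and its oxygen atom, O3, bridges C5 and the aryl group. The molecule on the right is a thiol ester, with an acetyl group on sulfur. There O3 is bonded to C5 alone, and S8 bridges C5 and the aryl group. The two molecules are isomers.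

The aryl group is a six-membered carbon ring with two substituents. C4 is the ring carbon that carries the heteroatom, and its two ring neighbours are carbons that each bear a hydrogen. The ring carbon directly across from C4 carries a pyridine ring, joined through the pyridine carbon opposite the nitrogen.

On the product side, C4-S8 is a new bond and C4-O3 is gone: C4 passes from O3 to S8. O3-C5 rises to a double bond, and C5-S8 drops to a single bond. The reacting ring carbon has oxygen as its partner on the left and sulfur as its partner on the right.

All energies are electronic energies in the gas phase; the two levels differ in how the energy is computed, not in the structures: the geometries are those of B3LYP-D3(BJ)/def2-SVP; a reaction energy is the difference between the reactant and the product, each at its lowest located minimum. For this step the calculation gives a reaction energy of -11.1 kcal/mol at B3LYP-D3(BJ)/def2-SVP and of -13.4 kcal/mol at B3LYP-D3(BJ)/def2-TZVP; that is a shift of -2.3 kcal/mol. Within the class, over 253 counted steps, the median shift is -2.4 kcal/mol and eight of ten fall between -2.9 kcal/mol and -2.2 kcal/mol; among those counted, this step lies inside that span. For a further step in this class, the reaction energy at B3LYP-D3(BJ)/def2-TZVP is estimated as the one at B3LYP-D3(BJ)/def2-SVP less 2.4 kcal/mol, give or take 0.5 kcal/mol (how far that span reaches from its median); the margin is on the shift between the two levels alone, not on how accurate either level is. Applied to this step, the rule turns -11.1 kcal/mol into -13.5 kcal/mol (less 2.4 kcal/mol); the calculation at B3LYP-D3(BJ)/def2-TZVP has -13.4 kcal/mol; the two values lie 0.1 kcal/mol apart, inside the margin; if the 2.4 kcal/mol is left out, the gap comes to 2.3 kcal/mol.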